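You start with the groups that sit on or next to the reacting atoms in `C1CC1[N+:9](=[CH2:4])[O-:6].CC(=O)[C:1]#[CH:3]>>CC(=O)[C:1]1=[CH:3][CH2:4][N:9](C2CC2)[O:6]1`. The step drawn here, read from left to right, is a 1,3-dipolar cycloaddition of a nitrone to an alkyne. What is the molecule on the far left? It is the nitrone: C4 is a methylene carbon, joined by a double bond to N9, and N9 carries a cyclopropyl group, the positive formal charge and O6, which has the negative formal charge. And its partner? It is a four-carbon alkyne with a triple bond between C1 and C3. C3 is the terminal carbon and bears one hydrogen, and C1 bears an acetyl group, which puts a carbonyl carbon directly next to the triple bond. What do you find on the product side? There is one neutral molecule, built around a five-membered ring of O6, C1, C3, C4 and N9. Which bonds are new? There are two: C4-C3 forms between the methylene carbon and the terminal alkyne carbon, and O6-C1 closes the ring between the oxygen and the carbon that bears the acetyl group. Which bonds are gone? C4-N9 drops to a single bond, and the triple bond C3-C1 is a double bond in the ring. Both formal charges are gone as well. Both levels are run on one set of geometries, from B3LYP-D3(BJ)/def2-SVP; by reaction energy is meant the difference between the separate, relaxed molecules of the two sides; the energies are electronic, in the gas phase. For this step the calculation gives a reaction energy of -49.0 kcal/mol at B3LYP/def2-SVP and of -54.4 kcal/mol at B3LYP-D3(BJ)/def2-SVP: the reaction energy shifts by -5.4 kcal/mol. In this class, with 416 steps counted, the median shift is -6.9 kcal/mol and eight of ten fall between -8.7 kcal/mol and -5.4 kcal/mol; this step is among those counted and lies at the upper end of that span. Given a further step of the class, the reaction energy at B3LYP-D3(BJ)/def2-SVP is estimated as the one at B3LYP/def2-SVP less 6.9 kcal/mol; the margin is 1.8 kcal/mol, that span's farthest reach from its median; the margin tells how well the one level can stand in for the other in this class, not how accurate either is. For this step the rule yields -49.0 kcal/mol less 6.9 kcal/mol, that is -55.9 kcal/mol; the value computed at B3LYP-D3(BJ)/def2-SVP is -54.4 kcal/mol, a gap of 1.5 kcal/mol, inside the margin.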